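`C=C/[CH:8]=[N+:4](/C)[O-:2].COC[C:7](C)=[CH2:3]`

Read as drawn, the nitrone carbon C8 carries a vinyl group and one hydrogen, and it is double-bonded to the cationic nitrogen N4. N4 bears a methyl group and the anionic oxygen O2. On the alkene, C3 is a bare methylene end, while C7 carries a methyl group and a methoxymethyl group. The step as drawn is `C=C/[CH:8]=[N+:4](/C)[O-:2].COC[C:7](C)=[CH2:3]>>C=C[C@H:8]1[N:4](C)[O:2][C@@:7](C)(COC)[CH2:3]1`.

As drawn, from left to right, this step is a 1,3-dipolar cycloaddition of a nitrone to an alkene.

Two bonds form, C8-C3 and O2-C7, and a ring of five atoms closes through C8, N4, O2, C7 and C3. C8-N4 and C3-C7 each drop to a single bond, and C7 becomes a quaternary centre.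

The forecaster reasoned that the alkene was unactivated. The vinyl group on C8 would extend the conjugation of the dipole and should lower the barrier a little. Asynchronous bond formation at the quaternary centre should add to it. The forecaster expected a strongly exothermic reaction, since pi bonds would become sigma bonds in a stable saturated ring. It thought that lost conjugation with the vinyl group would temper this, and that closing the ring would do the same.

How high, then, is the climb? Unless something else is named, barriers are counted from the separated molecules and given in electronic energy, in the gas phase, at ωB97M-V/def2-TZVP//B3LYP-D3(BJ)/def2-SVP. On that count the calculation arrives at a barrier of 15.2 kcal/mol at ωB97M-V/def2-TZVP//B3LYP-D3(BJ)/def2-SVP in the gas phase, in electronic energy, above the separated molecules. The blind forecast of 14.5 kcal/mol for the barrier in electronic energy above the separated molecules at ωB97M-V/def2-TZVP//B3LYP-D3(BJ)/def2-SVP in the gas phase lies 0.7 kcal/mol under the calculated value and counts as a hit.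

A second starting point is the complex of the two partners, the minimum at the reactant end of the path. The same saddle point then carries a barrier of 21.1 kcal/mol at ωB97M-V/def2-TZVP//B3LYP-D3(BJ)/def2-SVP in the gas phase, in electronic energy, above the complex of the two partners. The distance between the two zeros can also be stated on the level of the geometries.

Counted from the complex of the two partners the barrier in electronic energy at B3LYP-D3(BJ)/def2-SVP in the gas phase is 8.1 kcal/mol higher than counted from the separated molecules. One caution: in a basis of this size each partner borrows the other's basis functions once the two are close, which lowers the complex and the transition state by a few kcal/mol against the separated molecules (basis-set superposition).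

Next come the other levels, all applied to one set of structures. Level after level on the same structures (the saddle point and the minima on both sides, from B3LYP-D3(BJ)/def2-SVP), the barrier in electronic energy above the separated molecules in the gas phase reads 10.9 kcal/mol at B3LYP-D3(BJ)/def2-SVP, 9.8 kcal/mol at PBE0-D3(BJ)/def2-SVP, 18.0 kcal/mol at ωB97X-D/def2-TZVP and 15.2 kcal/mol at ωB97M-V/def2-TZVP. Set against the level of the geometries, going from B3LYP-D3(BJ)/def2-SVP to PBE0-D3(BJ)/def2-SVP//B3LYP-D3(BJ)/def2-SVP, in electronic energy in the gas phase, lowers the barrier, counted from the separated molecules, by 1.1 kcal/mol. Going from B3LYP-D3(BJ)/def2-SVP to ωB97X-D/def2-TZVP//B3LYP-D3(BJ)/def2-SVP, in electronic energy in the gas phase, raises the barrier, counted from the separated molecules, by 7.1 kcal/mol.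

Continuum media come last, with two models for each of two solvents. The barrier, counted from the separated molecules, rises by 3.2 kcal/mol on the way from the gas phase into a conductor-like polarizable continuum model of acetonitrile, at B3LYP-D3(BJ)/def2-SVP, in electronic energy, and the barrier, counted from the separated molecules, rises by 2.8 kcal/mol on the way from the gas phase into the SMD (solvation model based on density) continuum model of acetonitrile, at B3LYP-D3(BJ)/def2-SVP, in electronic energy. In the same way, the barrier, counted from the separated molecules, rises by 1.8 kcal/mol on the way from the gas phase into a conductor-like polarizable continuum model of toluene, at B3LYP-D3(BJ)/def2-SVP, in electronic energy, and the barrier, counted from the separated molecules, rises by 2.1 kcal/mol on the way from the gas phase into the SMD (solvation model based on density) continuum model of toluene, at B3LYP-D3(BJ)/def2-SVP, in electronic energy.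

The step ends in the closed ring. The path shows a reaction energy of -21.7 kcal/mol at ωB97M-V/def2-TZVP//B3LYP-D3(BJ)/def2-SVP in the gas phase, in electronic energy, between the minima at the two ends of the path. The same minima show a reaction energy of -13.2 kcal/mol at B3LYP-D3(BJ)/def2-SVP in the gas phase, in electronic energy, between the minima at the two ends of the path. The separate molecules show a reaction energy of -34.2 kcal/mol at ωB97M-V/def2-TZVP//B3LYP-D3(BJ)/def2-SVP in the gas phase, in electronic energy, between the separate, relaxed molecules of the two sides. The blind forecast of -27.0 kcal/mol for the reaction energy in electronic energy between the separate, relaxed molecules of the two sides at ωB97M-V/def2-TZVP//B3LYP-D3(BJ)/def2-SVP in the gas phase lies 7.2 kcal/mol over the calculated value.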